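Which bonds have to be made and which broken in `[CH:1]#[N+:8][NH-:6].CC(C)C[CH:2]=[C:5](C)C>>CC(C)C[C@@H:2]1[CH:1]=[N:8][NH:6][C:5]1(C)C`? C1-C2 is a new bond, and so is N6-C5. C2-C5 drops to a single bond. C1-N8 is a triple bond in the drawing of `[CH:1]#[N+:8][NH-:6]` and a double bond in the drawing of `CC(C)C[C@@H:2]1[CH:1]=[N:8][NH:6][C:5]1(C)C`. C1, C2, C5, N6 and N8 end up linked in turn, so a ring of five atoms closes.

As drawn, from left to right, this step is a 1,3-dipolar cycloaddition of a nitrile imine to an alkene.

A sceptic asks what stands behind any barrier for this step, and the geometry comes ahead of the energy. The saddle point and the minima on both sides were optimised at B3LYP-D3(BJ)/def2-SVP in the gas phase, and at the saddle point the reacting atoms form a ring of five atoms. Every other level here is a single point on those same structures. What, then, does the name of the level do to the barrier? Which way does each shift go, and by how much? And what value stands beside each name, for the barrier and for the reaction energy?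

The reference has to be fixed before any energy is quoted: unless something else is named, barriers are counted from the separated molecules and given in electronic energy, in the gas phase, at B3LYP-D3(BJ)/def2-SVP.

Ask of each level in turn what it does to the barrier. For the opening case, going from B3LYP-D3(BJ)/def2-SVP to B3LYP/6-31G(d)//B3LYP-D3(BJ)/def2-SVP, in electronic energy in the gas phase, raises the barrier, counted from the separated molecules, by 6.0 kcal/mol. The next two levels share one functional name and differ in basis set. With the first of the pair, going from B3LYP-D3(BJ)/def2-SVP to M06-2X/6-311+G(d,p)//B3LYP-D3(BJ)/def2-SVP, in electronic energy in the gas phase, raises the barrier, counted from the separated molecules, by 2.3 kcal/mol. With the second, going from B3LYP-D3(BJ)/def2-SVP to M06-2X/6-31G(d)//B3LYP-D3(BJ)/def2-SVP, in electronic energy in the gas phase, raises the barrier, counted from the separated molecules, by 1.7 kcal/mol. The two remaining levels share a basis set and differ in functional name. Taking one of them, going from B3LYP-D3(BJ)/def2-SVP to ωB97M-V/def2-TZVP//B3LYP-D3(BJ)/def2-SVP, in electronic energy in the gas phase, raises the barrier, counted from the separated molecules, by 3.4 kcal/mol. Taking the other, going from B3LYP-D3(BJ)/def2-SVP to ωB97X-D/def2-TZVP//B3LYP-D3(BJ)/def2-SVP, in electronic energy in the gas phase, raises the barrier, counted from the separated molecules, by 5.2 kcal/mol.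

Those are differences, and a sceptic also wants the values from which a paper might quote. Here are the barriers themselves, in the same order of levels, with the geometry's own level at the head. Level after level on the same structures (the saddle point and the minima on both sides, from B3LYP-D3(BJ)/def2-SVP), the barrier in electronic energy above the separated molecules in the gas phase reads 6.7 kcal/mol at B3LYP-D3(BJ)/def2-SVP, 12.7 kcal/mol at B3LYP/6-31G(d), 9.0 kcal/mol at M06-2X/6-311+G(d,p), 8.4 kcal/mol at M06-2X/6-31G(d), 10.1 kcal/mol at ωB97M-V/def2-TZVP and 11.9 kcal/mol at ωB97X-D/def2-TZVP.

One question is left: the energy between the two sides of the drawn reaction, taken over the same levels and in the same order. The calculation opens with a reaction energy that comes to -61.6 kcal/mol in electronic energy between the separate, relaxed molecules of the two sides at B3LYP-D3(BJ)/def2-SVP in the gas phase, and next stands a reaction energy that comes to -54.9 kcal/mol in electronic energy between the separate, relaxed molecules of the two sides at B3LYP/6-31G(d)//B3LYP-D3(BJ)/def2-SVP in the gas phase. Then comes a reaction energy that comes to -68.2 kcal/mol in electronic energy between the separate, relaxed molecules of the two sides at M06-2X/6-311+G(d,p)//B3LYP-D3(BJ)/def2-SVP in the gas phase, and then a reaction energy that comes to -71.5 kcal/mol in electronic energy between the separate, relaxed molecules of the two sides at M06-2X/6-31G(d)//B3LYP-D3(BJ)/def2-SVP in the gas phase. Closing the series stand a reaction energy that comes to -67.8 kcal/mol in electronic energy between the separate, relaxed molecules of the two sides at ωB97M-V/def2-TZVP//B3LYP-D3(BJ)/def2-SVP in the gas phase and a reaction energy that comes to -65.3 kcal/mol in electronic energy between the separate, relaxed molecules of the two sides at ωB97X-D/def2-TZVP//B3LYP-D3(BJ)/def2-SVP in the gas phase.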